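`[Rh+2:2]<-1<-2<-3<-4(<-[n:3]5c(-c6cc(O)ccc6)cc(-c6cocc6)cc5-c5[cH:4]c(O)ccc5)(<-[cH]5[cH-]1[cH]2[cH]4[cH]35)[O:6]C(=[O:5])C`

Our organic partner is a pyridine held on Rh2 through N3, with a hydroxyphenyl ring on each flanking carbon and a furan ring on the far carbon. We write the step out: `[Rh+2:2]<-1<-2<-3<-4(<-[n:3]5c(-c6cc(O)ccc6)cc(-c6cocc6)cc5-c5[cH:4]c(O)ccc5)(<-[cH]5[cH-]1[cH]2[cH]4[cH]35)[O:6]C(=[O:5])C>>[Rh+2:2]<-1<-2<-3<-45(<-[cH]6[cH]1[cH]2[cH]4[cH-]63)(<-[n:3]1c(-c2cccc([c:4]52)O)cc(-c2cocc2)cc1-c1cccc(c1)O)<-[O:6]=C([OH:5])C`

The change drawn is a metalation of an aromatic carbon by rhodium, with the proton passed to a bound carboxylate. In the starting complex Rh2 carries cyclopentadienyl and acetate. We find H4 on C4, the ring carbon between the junction to the pyridine and the carbon bearing hydroxyl. By the drawing, Rh2-C4 and H4-O5 form, and C4-H4 breaks. At the start C4 is within reach of Rh2, a contact that is not drawn. The start is the form with one carboxylate arm free, and the cost of getting there from the chelate is left out. The complex is a singly charged cation, treated without a counterion. OrbMol v2 (a neural network potential) gave both energies and geometries.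

The forecaster, given the drawing, the type of step and a note on the start, and no number, took the metal for a fairly electrophilic cationic rhodium half-sandwich, its bare cyclopentadienyl ring donating less and crowding less than a permethylated ring. It reasoned that with the nitrogen already bound and C4 already touching Rh2, much of the cost of bringing the bond to the metal had been paid, leaving the acetate to rotate until its free oxygen O5 reached H4 in a concerted, early-to-middle, ionic-style proton transfer. It judged that the hydroxyl beside C4 added some crowding but also acidified H4 by inductive pull and strengthened the new metal-aryl bond, that the other aryl ring of the twisted pyridine added a little strain, and that the remote furyl group hardly mattered. From that pre-organised minimum it therefore expected a modest barrier. It expected the end to lie only slightly downhill, the new metallacycle and carbonyl-bound acetic acid being offset by the loss of the strong metal-carboxylate attraction in a gas-phase cation. At the transition state it pictured Rh2-C4 nearly formed, slightly longer than a finished metal-aryl bond, and C4-H4 clearly stretched, with the proton somewhat nearer to C4 than to O5.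

OrbMol v2 approximates ωB97M-V/def2-TZVPD; a small network taught at that level on similar steps corrected the electronic energies. We take the energies first and the atoms after them. Barriers start from the starting minimum, in gas-phase electronic energy. We find a 3.5 kcal/mol barrier. The path started from one initial conformer. The end lies 14.9 kcal/mol below the start. Zero-point energy is not part of the electronic energies, and a hydrogen moves in this step. The guess of 12.0 kcal/mol for the barrier lay 8.5 kcal/mol too high. On end minus start the forecaster said -3.0 kcal/mol, which is 11.9 kcal/mol too high.

Now we follow the atoms along the path. Rh2-C4 runs from 2.43 Å at the outset to 2.19 Å at the top and to 2.02 Å at the finish. The guess of 2.19 Å for Rh2-C4 at the transition state met the computed value. Where is the proton as it crosses? At the outset C4-H4 is 1.09 Å, at the top 1.25 Å. H4-O5 is 1.41 Å at the top and 0.98 Å at the finish. On C4-H4 in the transition state the forecaster said 1.35 Å, which is 0.10 Å too long. The angle C4-H4-O5 measures 169° at the top. The acid that forms stays on Rh2 through O6: at the top Rh2-O6 comes to 2.08 Å; it is 2.03 Å at the outset and 2.16 Å at the finish. Around Rh2 the new chelate takes shape: at the top the angle N3-Rh2-C4 is 78°, at the finish 79°. Rh2-N3 passes from 2.10 Å at the outset to 2.11 Å at the top and to 2.13 Å at the finish. The earlier and later steps of the cycle were left out.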